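`COC(=O)[C:1](C#N)=[N+:5]=[N-:4].CCN(C)[C:3]#[N:6]`

Five reacting atoms make up the ring at the saddle point: C1, N5 and N4 from the first molecule and C3 and N6 from the second, in the step `COC(=O)[C:1](C#N)=[N+:5]=[N-:4].CCN(C)[C:3]#[N:6]>>CCN(C)[C:3]1=[N:6][N:4]=[N:5][C@@:1]1(C#N)C(=O)OC`.

As drawn, from left to right, this step is a 1,3-dipolar cycloaddition of a diazo compound to a cyano group.

Which bonds must change to close this ring? In `COC(=O)[C:1](C#N)=[N+:5]=[N-:4]`, C1 carries the ester group and a cyano group, and N5 stands between C1 and the end atom N4. In `CCN(C)[C:3]#[N:6]`, C3 carries a nitrogen with an ethyl and a methyl group, and a triple bond joins C3 to N6. Two bonds form, C1-C3 and N4-N6. As drawn, C1-N5 drops to a single bond and C3-N6 drops to a double bond. In the product, C1 holds the ester group and the cyano group as a ring carbon.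

Where do the structures come from? The saddle point and the minima on both sides were optimised at B3LYP-D3(BJ)/def2-SVP, and every other level in this text is a single point on those structures.

How high is the barrier at each level? For the energies, here the level is B3LYP-D3(BJ)/def2-SVP in the gas phase, energies are told in electronic energy and a barrier is measured from the separated molecules, save where something else is named. The optimised structures give the step a barrier of 22.1 kcal/mol in electronic energy above the separated molecules at B3LYP-D3(BJ)/def2-SVP in the gas phase. The first single point assigns it a barrier of 28.3 kcal/mol in electronic energy above the separated molecules at M06-2X/6-311+G(d,p)//B3LYP-D3(BJ)/def2-SVP in the gas phase. The second single point assigns it a barrier of 30.9 kcal/mol in electronic energy above the separated molecules at ωB97X-D/def2-TZVP//B3LYP-D3(BJ)/def2-SVP in the gas phase.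

What separates the two sides of the step at each level? The optimised minima have a reaction energy that comes to -12.3 kcal/mol in electronic energy between the separate, relaxed molecules of the two sides at B3LYP-D3(BJ)/def2-SVP in the gas phase. The first single point assigns them a reaction energy that comes to -10.0 kcal/mol in electronic energy between the separate, relaxed molecules of the two sides at M06-2X/6-311+G(d,p)//B3LYP-D3(BJ)/def2-SVP in the gas phase. The second single point assigns them a reaction energy that comes to -11.1 kcal/mol in electronic energy between the separate, relaxed molecules of the two sides at ωB97X-D/def2-TZVP//B3LYP-D3(BJ)/def2-SVP in the gas phase.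

How far does each single-point barrier stand from the barrier at the level of the optimisation? From B3LYP-D3(BJ)/def2-SVP to M06-2X/6-311+G(d,p)//B3LYP-D3(BJ)/def2-SVP the barrier, counted from the separated molecules, rises by 6.2 kcal/mol; both barriers are in electronic energy in the gas phase. For the second single point, from B3LYP-D3(BJ)/def2-SVP to ωB97X-D/def2-TZVP//B3LYP-D3(BJ)/def2-SVP the barrier, counted from the separated molecules, rises by 8.8 kcal/mol; both barriers are in electronic energy in the gas phase.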